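I start with what is drawn. The reactant is `C[Si](C)(C)/[CH:5]=[CH:4]/[O:9][CH2:8]/[CH:3]=[CH:1]/C`. C5 carries a trimethylsilyl group. C5 is double-bonded to C4, and C4 is bonded to O9. O9 is bonded to the methylene carbon C8. C8 is joined to C3, and C3 is double-bonded to C1. C1 carries a methyl group. The product is `C[Si](C)(C)[C@H:5]([C@H:1](C)[CH:3]=[CH2:8])[CH:4]=[O:9]`. I compare the two drawings bond by bond. C5-C1 forms. O9-C8 breaks. C4-O9 rises to a double bond, and that makes an aldehyde. C8-C3 rises to a double bond. C5-C4 drops to a single bond. C3-C1 drops to a single bond. The reacting atoms form a ring of six at the transition state, and its shape is a boat. The carbons C5 and C1 each become a stereocentre.

Now I note what a forecaster who saw only the structures made of this. The forecaster reasoned that the carbon-oxygen bond is polarised and that the carbonyl developing at C4 helps it to go. It thought that the new carbon-carbon bond would be held back by the substituents on both of its ends. It therefore expected the breaking bond to change before the forming one. The forecaster pictured a transition state lying midway along the bond changes. It reasoned that six atoms moving in one passage, with no intermediate, should give a path in one stage. The forecaster argued that the boat shape and the silyl group on C5 should put the barrier above that of a usual chair path.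

I need conventions before I walk the path. For the energies, energies are given in electronic energy at B3LYP-D3(BJ)/def2-SVP in the gas phase, unless something else is named, and a barrier is counted from the minimum at the reactant end of the path. For the bonds, the bond orders are of Wiberg's kind, in the IAO basis.

I begin at the reactant end and look at the two ends of the chain and at the ether link: at 3% of the stretch of the path in which the bonds change the electronic energy at B3LYP-D3(BJ)/def2-SVP in the gas phase is 16.5 kcal/mol above the minimum at the reactant end of the path, with C5-C1 at 2.74 Å (bond order 0.03), O9-C8 at 1.52 Å (0.85).

Where does the top lie? On the stretch of bond changes, the transition state comes at 42% of the stretch of the path in which the bonds change. Its height comes out as a barrier of 31.9 kcal/mol in electronic energy above the minimum at the reactant end of the path at B3LYP-D3(BJ)/def2-SVP in the gas phase. The calculation also gives a barrier of 39.1 kcal/mol in electronic energy above the minimum at the reactant end of the path at ωB97M-V/def2-TZVP//B3LYP-D3(BJ)/def2-SVP in the gas phase. On the height, the blind forecast of 33.0 kcal/mol for the barrier in electronic energy above the minimum at the reactant end of the path at B3LYP-D3(BJ)/def2-SVP in the gas phase was 1.1 kcal/mol too high, which counts as a hit. As to the place of the top, the blind forecast that the transition state would be central holds: judged by how far the bond changes have come, the transition state is central.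

Next I step past the top and look again at the same two bonds. There, at 49% of the stretch of the path in which the bonds change the electronic energy at B3LYP-D3(BJ)/def2-SVP in the gas phase is 31.3 kcal/mol above the minimum at the reactant end of the path, with C5-C1 at 2.37 Å (bond order 0.39), O9-C8 at 2.16 Å (0.22).

Do the two bonds change together or one after the other? I take each bond's midpoint. O9-C8 reaches half of its change at 31% of the stretch of the path in which the bonds change. C5-C1 reaches half of its change at 57% of that stretch. Concerning the sequence, the blind forecast that O9-C8 would change before C5-C1 along the path holds: along the path C5-C1 lags behind O9-C8.

One question is left, the shape of the whole passage. The forecast that the path would run in one stage holds: the path has a single stage.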